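Study note. Reading the drawing of `C[C:3]1(C)[CH:4]=[CH:9][C:7](C2OCCO2)=[CH:1][S:6]1>>C[C:3](C)=[CH:4]/[CH:9]=[C:7](/C1OCCO1)[CH:1]=[S:6]`: two methyl groups sit on C3, which is bonded to S6, and a dioxolane ring sits on C7, next to C1; C1, C4 and C9 carry one hydrogen each.

As drawn, from left to right, this step is a six-electron ring opening of a 2H-thiopyran, in which the bond from sulfur to the saturated ring carbon breaks, to an open-chain thiocarbonyl compound with a cis middle double bond.

The reactant is a six-membered ring of one sulfur and five carbons. The dioxolane is a five-membered ring of two oxygens and three carbons, attached through the carbon between its oxygens. In the reactant, S6 has C1 and C3 as partners, and C3 has four partners and no hydrogen: S6, C4 and the two methyl carbons. Double bonds stand at C4-C9 and C7-C1. The product is an open chain with S6 at one end and the two methyl groups at the other. S6-C3 is lost, and no bond forms between atoms that were unbonded. S6-C1 rises to a double bond, C3-C4 rises to a double bond and C9-C7 rises to a double bond. C4-C9 drops to a single bond and C7-C1 drops to a single bond. S6 ends with C1 as its single partner.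

All energies are electronic energies in the gas phase; the geometries come from B3LYP-D3(BJ)/def2-SVP and stay the same at both levels; each reaction energy is taken between the reactant and the product, each at its lowest located minimum. This step's reaction energy reads 8.1 kcal/mol at B3LYP/def2-SVP and 12.7 kcal/mol at B3LYP-D3(BJ)/def2-SVP; that is a shift of +4.6 kcal/mol. For this class (290 counted steps), the same change of level shifts the reaction energy by +2.7 kcal/mol in the median, by +1.4 kcal/mol to +4.0 kcal/mol in eight of ten; this step is among those counted and lies over that span. As to a further step of the class, add 2.7 kcal/mol to the value at B3LYP/def2-SVP, and the result estimates that step's reaction energy at B3LYP-D3(BJ)/def2-SVP, usually to within 1.3 kcal/mol, that span's farthest reach from its median; such a margin covers the move from one level to the other and says nothing of the error left at the second. Applied to this step, the rule turns 8.1 kcal/mol into 10.8 kcal/mol (plus 2.7 kcal/mol); the calculation at B3LYP-D3(BJ)/def2-SVP has 12.7 kcal/mol; the difference, 1.9 kcal/mol, is outside the margin.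

How often such an estimate holds was counted on some computed cases of the class; for further cases it may hold less often.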